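`Cl[C:3]1=[CH:5][CH:4]=[CH:8]C1.c1coc([CH:2]=[O:9])n1`

On the board we have a chlorine on C3 of the five-membered ring `Cl[C:3]1=[CH:5][CH:4]=[CH:8]C1`, a hydrogen on C8 at the other end of its diene, and an aldehyde, `c1coc([CH:2]=[O:9])n1`, whose carbon C2 carries an oxazol-2-yl group. Our second aldehyde, `FC(F)[CH:2]=[O:9]`, carries a difluoromethyl group on C2 instead, and the diene stays as it is. Let us write out the reaction for the oxazol-2-yl member: `Cl[C:3]1=[CH:5][CH:4]=[CH:8]C1.c1coc([CH:2]=[O:9])n1>>Cl[C@:3]12C[C@H:8]([CH:4]=[CH:5]1)[C@@H:2](c1ncco1)[O:9]2`. Reading across the arrow, two bonds form, C8-C2 and C3-O9, and the reacting atoms make a ring of six atoms. In the same step C4-C5 rises to a double bond, while C8-C4, C5-C3 and C2-O9 each drop to a single bond. The one change we have made sits on C2 itself, an end of the new C8-C2 bond.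

From these structures the forecaster reasoned that anything pulling electron density out of the carbonyl should lower the barrier. It reasoned that two fluorines next to C2 would drain density strongly by induction. It thought that no conjugation would be lost there as C2 rehybridizes. The forecaster thought the oxazol-2-yl ring would stabilize the aldehyde by conjugation, and it reasoned that part of this would be forfeited as C2 rehybridizes. The forecaster concluded that the difluoromethyl member would have the lower barrier, and it expected a gap of a definite size between the two.

Unless something else is named, an energy here is an electronic energy at ωB97M-V/def2-TZVP on geometries from B3LYP-D3(BJ)/def2-SVP in the gas phase and a barrier is counted from the separated molecules. The members are compared by their exo transition states, and the endo ones are left out. The blind forecast that the difluoromethyl member would have the lower barrier holds: the barrier in electronic energy above the separated molecules at ωB97M-V/def2-TZVP//B3LYP-D3(BJ)/def2-SVP in the gas phase for the difluoromethyl member, 14.1 kcal/mol, is lower than that for the oxazol-2-yl member, 17.9 kcal/mol. On the size of the gap, the blind forecast of 3.0 kcal/mol for the gap by which the difluoromethyl member would lie below the other, both barriers taken in electronic energy above the separated molecules at ωB97M-V/def2-TZVP//B3LYP-D3(BJ)/def2-SVP in the gas phase, came out 0.8 kcal/mol too small, which counts as a hit. Set side by side, the barrier in electronic energy above the separated molecules at ωB97M-V/def2-TZVP//B3LYP-D3(BJ)/def2-SVP in the gas phase of the oxazol-2-yl member lies 3.8 kcal/mol above that of the difluoromethyl member.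

Now we look at the two transition states. The charges are IAO charges and the bond orders are of Wiberg's kind, in the IAO basis, at B3LYP-D3(BJ)/def2-SVP. Let us take C8-C2, the bond that ends on the carbon carrying the varied group. C8-C2 at the transition state of the oxazol-2-yl member, 1.97 Å, is longer than that bond at the transition state of the difluoromethyl member, 1.91 Å. The other new bond, C3-O9, closes on the chlorine-bearing carbon. C3-O9 at the transition state of the oxazol-2-yl member, 2.03 Å, is shorter than that bond at the transition state of the difluoromethyl member, 2.22 Å. Within each member we can now compare the two bonds: C8-C2 is further along than C3-O9 at the transition state of the oxazol-2-yl member, and at the transition state of the difluoromethyl member, C3-O9 is less advanced than C8-C2.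

What about the charges on the atoms of that second bond? The charge on O9 at the transition state of the oxazol-2-yl member, -0.46 e, is more positive than that at the transition state of the difluoromethyl member, -0.50 e. At its other end the calculation places 0.12 e on C3 at the transition state of the oxazol-2-yl member and 0.10 e on C3 at the transition state of the difluoromethyl member. Turning to the atoms of the C8-C2 bond, the two members are about the same in the charge on C8 and the charge on C2, all at the transition state. Along the path, the transition state is central in both members. At the product end of the step, the reaction energy in electronic energy between the separate, relaxed molecules of the two sides at ωB97M-V/def2-TZVP//B3LYP-D3(BJ)/def2-SVP in the gas phase for the oxazol-2-yl member, -13.8 kcal/mol, is higher than that for the difluoromethyl member, -18.9 kcal/mol.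

And the C8-C2 distance at the transition state, does it go along with the barrier?

In this pair the lower barrier in electronic energy above the separated molecules at ωB97M-V/def2-TZVP//B3LYP-D3(BJ)/def2-SVP in the gas phase goes with the shorter C8-C2 distance at the transition state.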